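`N#Cc1ccc(/[N:3]=[CH:9]/[C:5]2=[C:1]([CH3:7])CCC2)cc1`

A: H7-C7 has to break and H7-N3 has to form; those are the two bonds drawn as made and broken. Here is the step: `N#Cc1ccc(/[N:3]=[CH:9]/[C:5]2=[C:1]([CH3:7])CCC2)cc1>>N#Cc1ccc([NH:3]/[CH:9]=[C:5]2/CCC[C:1]2=[CH2:7])cc1`.

B: Walk me through the skeleton around those atoms.

A: On the left there is a five-membered carbon ring, and C1-C5 is its double bond. C7 is the methyl carbon on C1, and it carries H7. C5, the ring neighbour of C1, bears C9, and C9 is joined to N3 by a double bond. N3 in turn carries a benzene ring with a cyano group para to it. Three methylene carbons complete the five-membered ring.

B: H7 has to travel from C7 to N3, and the chain between them runs C7, C1, C5, C9, N3. What else differs between the two drawings?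

A: C7-C1 rises to a double bond, C1-C5 drops to a single bond, C5-C9 rises to a double bond and C9-N3 drops to a single bond. On the right, N3 carries the former H7, C9 and the benzene ring, and C7 is a methylene end on C1. The cyano group and the benzene ring are drawn alike on both sides.

A: The step drawn here, read from left to right, is a [1,5] sigmatropic shift of hydrogen from a methyl group, cis to the imine carbon and facing the lone pair of nitrogen, to the nitrogen of a 1-azadiene, giving a dienamine.

B: Which conventions apply to the numbers we are going to use?

A: Unless something else is named, barriers are counted from the minimum at the reactant end of the path and given in electronic energy, in the gas phase, at B3LYP-D3(BJ)/def2-SVP. Also, by bond order is meant the Wiberg bond order in the IAO basis, by charge the IAO charge.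

B: Two things are open for me, the place of the transition state and its height. Where does the transition state lie?

A: 40% of the stretch of the path in which the bonds change lies before the transition state.

B: How high is the barrier?

A: The calculation gives a 26.2 kcal/mol barrier in electronic energy above the minimum at the reactant end of the path at B3LYP-D3(BJ)/def2-SVP in the gas phase. Beside it stands a 30.3 kcal/mol barrier in electronic energy above the minimum at the reactant end of the path at ωB97M-V/def2-TZVP//B3LYP-D3(BJ)/def2-SVP in the gas phase.

B: What do H7-C7 and H7-N3 look like at the top of the climb?

A: At 40% of the stretch of the path in which the bonds change, the electronic energy at B3LYP-D3(BJ)/def2-SVP in the gas phase is 26.2 kcal/mol above the minimum at the reactant end of the path, with H7-N3 at 1.33 Å (bond order 0.44), H7-C7 at 1.40 Å (0.45).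

B: How far have the bond changes come at the transition state?

A: Judged by how far the bond changes have come at the transition state, 51% on average (under 40% early, over 60% late), the transition state is central; the per cent of the stretch says where it lies on the way, which is another measure. The path runs in one stage.

B: What do H7-N3 and H7-C7 show beyond the transition state?

A: At 96% of the stretch of the path in which the bonds change, the electronic energy at B3LYP-D3(BJ)/def2-SVP in the gas phase is 8.7 kcal/mol above the minimum at the reactant end of the path, with H7-N3 at 1.02 Å (bond order 0.82), H7-C7 at 1.95 Å (0.05). At 96% of that stretch the path is not yet at its end: the energy there lies 6.7 kcal/mol above the minimum at the product end of the path. The computed step has a 2.0 kcal/mol reaction energy in electronic energy between the minima at the two ends of the path at B3LYP-D3(BJ)/def2-SVP in the gas phase.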